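`C1CC1[C:8]#[N+:9][O-:3].CO[C:7]#[CH:1]>>CO[c:7]1[o:3][n:9][c:8](C2CC2)[cH:1]1`

`C1CC1[C:8]#[N+:9][O-:3].C[C:7]#[CH:1]>>C[c:7]1[o:3][n:9][c:8](C2CC2)[cH:1]1`

The pair shown is made of two reactions of a single class: from left to right as drawn, a 1,3-dipolar cycloaddition of a nitrile oxide to an alkyne each time.

Both reactions have on the left-hand side the same nitrile oxide, `C1CC1[C:8]#[N+:9][O-:3]`, in which a triple bond joins C8 to N9, N9 carries a formal positive charge and O3, bonded to N9, a formal negative one; C8 bears the cyclopropyl ring. Its partner on the left-hand side is a terminal alkyne, with a triple bond between C7 and C1 and a hydrogen on C1: `CO[C:7]#[CH:1]` in the methoxy member, `C[C:7]#[CH:1]` in the methyl member. On the right-hand side stands one molecule in each case, `CO[c:7]1[o:3][n:9][c:8](C2CC2)[cH:1]1` for the methoxy member and `C[c:7]1[o:3][n:9][c:8](C2CC2)[cH:1]1` for the methyl member, with a five-membered ring running through O3, N9, C8, C1 and C7. That ring has two bonds that the left-hand side lacks: C8-C1 and O3-C7, both new. The triple bonds between C8 and N9 and between C1 and C7 are gone; each of these atom pairs stays joined as a ring bond, and the formal charges on N9 and O3 are gone as well. The one group that is changed stands on C7: a methoxy group, attached through its oxygen, in the methoxy member, and a methyl group in the methyl member. On both sides it sits directly on C7, an atom whose bonds change.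

Reaction energies are ranked with their signs, the more negative being the lower, and not ranked at 1.0 kcal/mol or less apart; reactants and products keep their gas-phase structures, and the solvent model is applied to these in a single-point calculation; for both members the reaction energy is taken between the separate, relaxed molecules of the two sides, right-hand side less left-hand side; the reaction energies compared are electronic ones, from the single level B3LYP-D3(BJ)/def2-SVP. The methoxy member has a reaction energy of -91.3 kcal/mol in the gas phase, the methyl member one of -82.4 kcal/mol, so that the methoxy member lies 8.9 kcal/mol lower. In a conductor-like polarizable continuum model of toluene, -89.5 kcal/mol is computed as the reaction energy of the methoxy member, -80.9 kcal/mol as that of the methyl member: a difference of 8.6 kcal/mol, and the methoxy member lies lower. The difference, the methyl member's reaction energy less the methoxy member's, is itself a reaction energy: that of a formal exchange, the methyl member's reaction run forwards and the methoxy member's run backwards. On going from the gas phase to the conductor-like model of toluene the reaction energy of the methoxy member shifts by +1.8 kcal/mol, the one of the methyl member by +1.5 kcal/mol; the difference between the two changes by 0.3 kcal/mol, from +8.9 kcal/mol to +8.6 kcal/mol. From 82 reactions of this class 101 pairs were formed and counted: a pair's difference changes by a median of 0.2 kcal/mol, against 1.2 kcal/mol for a reaction energy alone, both as sizes; in eight pairs out of ten the change is 0.5 kcal/mol or less; of 61 pairs with a lower member in the gas phase, that member is still the lower in the conductor-like model of toluene in 58, the other one in none, and the call is too close in 3; that count includes this pair. For one more pair from the class, estimate the difference in the conductor-like model of toluene by the one in the gas phase; eight times out of ten the two lie within 0.5 kcal/mol; in 58 of the 61 ranked pairs the lower member stays the same; one reaction energy alone shifts by 1.2 kcal/mol in the median, at least double the 0.2 kcal/mol of a difference; the counts compare one setting with the other and give no verdict on the continuum model. For this pair the rule is off by 0.3 kcal/mol, a miss within the 0.5 kcal/mol that covers eight pairs in ten; in the gas phase as in the conductor-like model of toluene, the lower reaction energy belongs to the methoxy member.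

How often such an estimate holds was counted on some computed cases of the class; for further cases it may hold less often.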